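Notes to self on the loss of dihydrogen from `C/N=C1/[CH2:7][O:1]CO1`. On seeing the structures, the forecaster thought of a one-centre extrusion in which the whole cost would fall on a single saturated carbon. The forecaster reasoned that two bonds from carbon to hydrogen would have to be paid for with only one bond between the hydrogens. It reasoned that the divalent carbon left at the end should be a costly species, and that the three-centre arrangement at the saddle should be electronically unfavourable. The forecaster thought the lone pair on the ring oxygen could donate into the empty orbital of the emerging carbene. It thought the neighbouring imino group could accept some density from the filled pair on the carbon. The forecaster expected both effects to pull the barrier down somewhat, and it still expected a very high one.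

On geometry, the forecaster argued that so costly a step should have a saddle that looks like the products, so it guessed a late position. It expected an asymmetric departure, with C7-H7a already substantially stretched, and it expected the two hydrogens to stand close to their distance in free dihydrogen.

Now what the drawing itself says. The labelled reaction is `C/N=C1\OC[O:1][CH2:7]1>>C/N=C1\OC[O+:1]=[C-:7]1.[H][H]`. C7 is a ring methylene carbon, bonded to the ring oxygen O1 on one side and to the imino carbon on the other. C7-H7b breaks, C7-H7a breaks, and H7b-H7a forms. The reacting atoms C7, H7a and H7b make a ring of three atoms at the saddle. The products are `C/N=C1/[C-:7]=[O+:1]CO1`, drawn with a formal negative charge on C7 and a formal positive charge on O1, and `[H][H]`.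

Geometry next. Both bonds from C7 to hydrogen start out as ordinary ones: the calculation gives C7-H7b measuring 1.10 Å at the reactant end of the path and C7-H7a measuring 1.11 Å. At the saddle point it finds 0.93 Å for H7b-H7a and 1.30 Å for C7-H7b and 1.88 Å for C7-H7a at the transition state. For reference, the finished molecule has H7b-H7a measuring 0.76 Å at the product end of the path.

How far have the bonds gone? A word on definitions: the charges are IAO charges and the bond orders are of Wiberg's kind, in the IAO basis. The calculation puts H7b-H7a with a bond order of 0.44 at the transition state, beside C7-H7b with a bond order of 0.51 and C7-H7a with a bond order of 0.41. The bond to oxygen also takes part, the calculation giving C7-O1 with a bond order of 1.26. For the overall position, on average the three forming and breaking bonds stand at 49% of their change in bond order. The calculation also gives a synchronicity of 0.93 at the transition state, and along the path the bonds change in one stage.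

Charges on the leaving hydrogens are worth keeping too. H7a goes from H7a with a charge of 0.13 e at the reactant end of the path to H7a with a charge of -0.04 e at the transition state. For the other hydrogen the calculation gives H7b with a charge of 0.14 e.

Then the energy. Convention for these notes: unless something else is named, an energy here is an electronic energy at B3LYP-D3(BJ)/def2-SVP in the gas phase, and a barrier is counted from the minimum at the reactant end of the path. The calculation gives an 86.7 kcal/mol barrier in electronic energy above the minimum at the reactant end of the path at B3LYP-D3(BJ)/def2-SVP in the gas phase. Across the whole step it gives a reaction energy of 76.2 kcal/mol in electronic energy between the minima at the two ends of the path at B3LYP-D3(BJ)/def2-SVP in the gas phase.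

Verdicts, item by item. On the height: the blind forecast of 82.0 kcal/mol for the barrier in electronic energy above the minimum at the reactant end of the path at B3LYP-D3(BJ)/def2-SVP in the gas phase came out 4.7 kcal/mol too low. On where the saddle sits: the blind forecast that the transition state would be late does not hold: this is a central transition state. On the distance between the hydrogens: the blind forecast of 0.95 Å for H7b-H7a at the transition state came out 0.02 Å too long, which counts as a hit. On the stretched bond from carbon: the forecast of 1.48 Å for C7-H7a came out 0.40 Å too short.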